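The groups on and next to the reacting atoms can be read from the reaction as drawn, `c1cncc([C:2]([CH:6]=[C:5]=[O:4])=[O:1])c1.C[C:9]#[CH:8]>>C[c:9]1[c:5](=[O:4])[cH:6][c:2](-c2cccnc2)[o:1][cH:8]1`. The step drawn here, read from left to right, is a [4+2] cycloaddition of an alpha-oxoketene with an alkyne to a 4H-pyran-4-one.

The alpha-oxoketene `[O:4]=[C:5]=[CH:6][C:2](=[O:1])c1cccnc1` carries a pyridine ring on C2, bonded through a ring carbon that is separated from the ring nitrogen by one further ring carbon. C2 also holds the carbonyl oxygen O1 by a double bond and is joined to C6 by a single bond. C6 bears one hydrogen and is double-bonded to C5, and C5 is double-bonded in turn to O4: these three atoms are the ketene unit. The atoms O1, C2, C6 and C5 make a chain of four, with O1 and C5 at its ends. The alkyne `[CH:8]#[C:9]C` is propyne: its terminal carbon C8 bears one hydrogen, and its internal carbon C9 bears the methyl group. The two alkyne carbons differ, and the drawing pairs them in one way: O1 with the hydrogen-bearing C8, C5 with the methyl-bearing C9.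

Two bonds form: O1-C8 joins the carbonyl oxygen to the terminal alkyne carbon, and C5-C9 joins the central ketene carbon to the internal alkyne carbon. In the same step, C2-C6 rises to a double bond, O1-C2 drops to a single bond, C6-C5 drops to a single bond, and C8-C9 drops from a triple to a double bond. The atoms of the pyridine ring carry no labels, and none of its bonds changes as drawn. No atom leaves. The new ring in `C[c:9]1[cH:8][o:1][c:2](-c2cccnc2)[cH:6][c:5]1=[O:4]` is six-membered, with O1 as its one oxygen and C2, C6, C5, C9 and C8 as its carbons; C2 bears the pyridine ring, C6 and C8 each bear a hydrogen, C9 bears the methyl group, and C5 bears O4 as the ring ketone.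

In this class two molecules meet at the saddle point; level, geometries and harmonic frequencies: B3LYP-D3(BJ)/def2-SVP, gas phase; both barriers count from the separated molecules. The energy that vibrations keep at absolute zero, the zero-point energy, differs between starting point and saddle point: that difference is added. 16.4 kcal/mol in electronic energy, 17.7 kcal/mol with zero-point energy: a correction of +1.3 kcal/mol. In the 239 reactions counted for this class the median correction is +1.0 kcal/mol, four in five from +0.7 kcal/mol to +1.3 kcal/mol. Adding 1.0 kcal/mol to the electronic barrier of each of these reactions gave the one with zero-point energy to within 0.3 kcal/mol in at least four cases in five: the margin to keep. For this reaction the sum is 17.4 kcal/mol, the computed barrier 17.7 kcal/mol: a gap of 0.3 kcal/mol, inside the margin. B3LYP-D3(BJ)/def2-SVP puts this step's electronic barrier too low: on the same geometries ωB97M-V/def2-TZVP gives 24.6 kcal/mol.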